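A student asks: when `Brc1ccoc1` meets `C=CC(=O)C(F)(F)F`, what paths are open, and how high is the barrier on each?

Let us begin with the drawings alone. With the reacting atoms labelled, the two molecules are `Br[c:7]1[cH:6][cH:9]o[cH:1]1` and `O=C(C(F)(F)F)[CH:5]=[CH2:3]`. In the five-membered ring, C1 and C9 are the two carbons joined to oxygen. C7 carries the bromine and stands next to C1, while C6 carries a hydrogen and stands next to C9. So the two ends of the ring differ: C1 has the brominated carbon beside it, and C9 has a plain ring carbon. In the other molecule, C5 carries the trifluoroacetyl group and C3 is the methylene end.

Two new bonds must join these ends, and there are two ways of pairing them. In the meta pairing C9-C3 and C1-C5 form, as in `Br[c:7]1[cH:6][cH:9]o[cH:1]1.O=C(C(F)(F)F)[CH:5]=[CH2:3]>>O=C(C(F)(F)F)[C@@H:5]1[C@H:1]2O[C@H:9]([CH:6]=[C:7]2Br)[CH2:3]1`. In the para pairing C9-C5 and C1-C3 form, as in `Br[c:7]1[cH:6][cH:9]o[cH:1]1.O=C(C(F)(F)F)[CH:5]=[CH2:3]>>O=C(C(F)(F)F)[C@H:5]1[C@@H:9]2O[C@@H:1]([C:7](Br)=[CH:6]2)[CH2:3]1`. In either pairing C7-C1 and C9-C6 drop to single bonds, C6-C7 rises to a double bond, and C3-C5 drops to a single bond. Each pairing goes by two names, endo and exo, which gives four paths. On all four the reacting atoms form a ring of six atoms at the transition state, with the carbonyl of the trifluoroacetyl group s-cis to the reacting C3-C5 double bond.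

What might one foresee from the structures? The forecaster reasoned that the bromine on C7 would feed some lone-pair density back into the ring and enlarge the orbital coefficient on C1. It reasoned that the more electrophilic end C3 should bond to C1 and that C5 should then bond to C9. That would place both para paths below both meta paths. The forecaster expected that a meta path would bring the acyl group on C5 next to the bromine on C7. For the para pair, the forecaster reasoned that a small stabilizing contact of the carbonyl with the furan should favour endo. For the meta pair, the forecaster reasoned that the endo geometry would push the acyl group toward the brominated carbon and that this should outweigh the contact. The forecaster expected that the barriers would rise from endo para through exo para and exo meta to endo meta.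

Barriers are counted from the separated molecules; unless something else is named they are given in electronic energy, in the gas phase, at ωB97M-V/def2-TZVP//B3LYP-D3(BJ)/def2-SVP. On the sequence of the four paths, the blind forecast that the barriers would rise in the order the endo para path, the exo para path, the exo meta path and the endo meta path does not hold: in rising order of the barrier in electronic energy above the separated molecules at ωB97M-V/def2-TZVP//B3LYP-D3(BJ)/def2-SVP in the gas phase: the endo para path, 11.6 kcal/mol; the endo meta path, 13.0 kcal/mol, and the exo para path, 13.3 kcal/mol, about the same; the exo meta path, 14.7 kcal/mol.

Now let us look inside the transition states. Bond orders are Wiberg bond orders in the IAO basis, at B3LYP-D3(BJ)/def2-SVP. Take the endo meta path: C9-C3 stands at 59% of its change in bond order at the transition state of the endo meta path, and C1-C5 stands at 21% of its change in bond order. Here the calculation has a synchronicity of 0.53 at the transition state of the endo meta path. The exo meta path involves the same two bonds: C9-C3 stands at 56% of its change in bond order at the transition state of the exo meta path, and C1-C5 stands at 26% of its change in bond order. This structure shows a synchronicity of 0.64 at the transition state of the exo meta path.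

The para pairing brings in the other two bonds. On the endo para path, C9-C5 stands at 19% of its change in bond order at the transition state of the endo para path, and C1-C3 stands at 58% of its change in bond order. For this path we find a synchronicity of 0.49 at the transition state of the endo para path. On the exo para path, C9-C5 stands at 22% of its change in bond order at the transition state of the exo para path, and C1-C3 stands at 59% of its change in bond order. That saddle point comes with a synchronicity of 0.55 at the transition state of the exo para path.

Now set the two endo paths beside each other. The barrier in electronic energy above the separated molecules at ωB97M-V/def2-TZVP//B3LYP-D3(BJ)/def2-SVP in the gas phase of the endo para path lies 1.4 kcal/mol below that of the endo meta path, and the endo para path is favoured over the endo meta path, of the paths computed.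

Where does each saddle point stand along its own path? The transition state of the endo para path is early. For the remaining three, the transition state of the endo meta path is central, the transition state of the exo meta path is central, and the transition state of the exo para path is central.

That leaves the products, measured against the separate starting molecules. In rising order of the reaction energy in electronic energy between the separate, relaxed molecules of the two sides at ωB97M-V/def2-TZVP//B3LYP-D3(BJ)/def2-SVP in the gas phase: the endo meta path, -17.0 kcal/mol, and the endo para path, -16.9 kcal/mol, and the exo para path, -16.5 kcal/mol, and the exo meta path, -16.3 kcal/mol, about the same.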